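I begin with what is drawn: `CS(=O)(N(CCO)c1c2[nH:3][c:5](c(=O)[nH]c2cc(Cl)c1C)=[O:4])=O.C[OH:6]>>c1(C)c(cc2c([n:3][c:5]([OH:4])c([nH]2)=O)c1N(CCO)S(=O)(C)=O)Cl.C[OH:6]`. On the left stands the substrate, two six-membered rings fused together. One ring is a benzene ring with a methyl group, a chlorine and a sulfonamide nitrogen that bears a hydroxyethyl chain. The other ring holds two nitrogens and two neighbouring carbonyl carbons. Beside the substrate stands the methanol. I fix the reacting atoms. N3 is a ring nitrogen and carries H3. C5 is its carbonyl neighbour, double-bonded to O4. O6 is the methanol oxygen and carries H6. On the right of the arrow the former H6 sits on O4, the former H3 sits on O6, and N3 has no hydrogen. So N3-H3 and H6-O6 break, while O4-H6 and H3-O6 form. In kind, the step is a proton shift from a nitrogen to the oxygen of the carbonyl group beside it, with methanol carrying the proton.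

The forecaster was given the structures, the changing bonds, the method and what was asked, but no number. The forecaster pictured the methanol as a bridge between N3 and O4. It reasoned that O6 would accept H3 while giving H6 to O4. It expected the relay to cost less than a direct shift. It thought the product would lie uphill because an amide unit would be lost. It also reasoned that the neighbouring carbonyl group would make O4 a weaker base than an ordinary amide oxygen. That should keep the barrier from being very low. It then guessed one figure for the barrier. For the geometry, an uphill step should have a fairly late transition state. It expected H3 to be well separated from N3. It assumed that nitrogen would hold a proton at a slightly longer distance than oxygen. It expected H6 to be largely delivered to O4. It guessed one distance for N3-H3 and one for O4-H6.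

Now I turn to the calculation. Energies and coordinates are those of a neural network potential, OrbMol v2. The potential approximates ωB97M-V with def2-TZVPD. The electronic energies were corrected by a small network taught on like steps at the potential's target DFT level. Counting starts at the partners' complex, with gas-phase free energy (298 K, 1 atm, Grimme's treatment of low modes). I take the two sides of the step. The computation finds a 3.5 kcal/mol reaction energy from the first minimum to the last, the products staying together as one complex. I commit to the height next. For the saddle point I write down a 15.8 kcal/mol barrier. The blind forecast of 19.0 kcal/mol for the barrier turned out 3.2 kcal/mol too high. One conformer and arrangement of the partners was followed, and a lower one is not ruled out.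

Now the saddle point itself. I take the methanol's bonds. H6-O6 breaks in this step. Here I note H6-O6 measuring 0.97 Å at the reactant end of the path and H6-O6 at 1.18 Å at the saddle point. H3-O6 forms in this step. For it I record H3-O6 at 1.17 Å at the transition state and H3-O6 at 0.97 Å at the path's product end.

Bond orders are Wiberg values, computed with GFN2-xTB. How far has each bond come at the transition state? Around H3 I read an N3-H3 bond order of 0.35 at the saddle point and an H3-O6 bond order of 0.51. Around H6 I read an O4-H6 bond order of 0.36 and an H6-O6 bond order of 0.47. Around C5 I read a C5-N3 bond order of 1.42 and a C5-O4 bond order of 1.43.

Two lengths remain. I go to N3-H3 on the ring nitrogen. I set down N3-H3 at 1.02 Å at the reactant end of the path and N3-H3 at 1.34 Å at the saddle point. The guess of 1.30 Å for N3-H3 came out 0.04 Å too short. Then I go to O4-H6 on the carbonyl oxygen. The optimised structures have an O4-H6 distance of 1.00 Å at the path's product end and O4-H6 at 1.26 Å at the transition state. The forecast of 1.20 Å for O4-H6 turned out 0.06 Å too short. A hydrogen bond that is not drawn joins a hydroxyl hydrogen of the substrate that stays on its atom to O6 at the start and at the transition state. Not drawn is a hydrogen bond at the end, from the former H3 to a sulfonyl oxygen (five bonds from N3). The drawing leaves out a hydrogen bond from a hydroxyl hydrogen that stays on its atom to N3, present at the end. The correction enters the electronic energy only, and the thermal terms are the potential's own.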